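The bonds to be made in `Br[c:7]1[cH:8][cH:1]o[cH:6]1.c1coc([C:4](c2ccco2)=[S:2])c1>>Br[C:7]1=[CH:8][C@H:1]2O[C@@H:6]1[S:2][C:4]2(c1ccco1)c1ccco1` are C1-C4 and C6-S2. The step drawn here, read from left to right, is a hetero-Diels-Alder reaction of a diene with a thiocarbonyl compound. Partner A is `Br[c:7]1[cH:8][cH:1]o[cH:6]1`, which bears C1, C6, C7 and C8, and partner B is `[S:2]=[C:4](c1ccco1)c1ccco1`, which bears S2 and C4. In partner A, C1 and C6 are the two ring carbons bonded to the ring oxygen, and bromine sits on C7, next to C6. Bromine stands on neither reacting carbon, and C1, C6 and C8 each carry a hydrogen. In partner B, C4 carries two furan rings and the double bond to S2. The two new bonds therefore link the carbons flanking the ring oxygen of partner A to the two ends of that double bond. No atom leaves either partner: as drawn, C4-S2 drops to a single bond, C1-C8 and C7-C6 each drop to a single bond, and C8-C7 rises to a double bond.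

Do the two new bonds arise along one passage, or does an intermediate lie between the two sides? How long are they at the saddle point, and how far has each come there? The path has a single stage. The optimised structure has 2.16 Å for C1-C4 and 2.16 Å for C6-S2 at the transition state, and it carries a single imaginary frequency of 381i cm-1. How is the motion in that mode shared between the two bonds? Of the stretching of the two forming bonds in the imaginary mode, C1-C4 makes up 75%.

Progress needs a scale: by bond order is meant the Wiberg bond order in the IAO basis, by charge the IAO charge, at B3LYP-D3(BJ)/def2-SVP. The two forming bonds show a C1-C4 bond order of 0.42 at the transition state and a C6-S2 bond order of 0.58. C1-C4 has made 47% of its change in bond order, and C6-S2 has made 66% of its change in bond order. At the transition state, C6-S2 is further along than C1-C4. On average the two forming bonds stand at 56% of their change in bond order at the transition state, and this is a central transition state. Within the ring of partner A stand a C8-C7 bond order of 1.57 at the transition state, a C1-C8 bond order of 1.24 and a C7-C6 bond order of 1.16. Partner B shows a C4-S2 bond order of 1.23.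

Which partner gives electrons? Partner A has given up 0.17 e of charge at the transition state, and partner B has taken up 0.17 e of charge at the transition state.

How high is the climb? Unless something else is named, barriers are counted from the separated molecules and given in electronic energy, in the gas phase, at ωB97X-D/def2-SVP//B3LYP-D3(BJ)/def2-SVP. The step has a 13.4 kcal/mol barrier at ωB97X-D/def2-SVP//B3LYP-D3(BJ)/def2-SVP in the gas phase, in electronic energy, above the separated molecules. What does it cost to bend each partner into shape, and what does their contact return? The 24.7 kcal/mol of electronic energy to distort partner A, the 12.1 kcal/mol of electronic energy to distort partner B and the electronic interaction energy of -24.6 kcal/mol between them add up to the barrier of 12.2 kcal/mol in electronic energy above the separated molecules at B3LYP-D3(BJ)/def2-SVP in the gas phase. Where does the step end? It ends with a -6.2 kcal/mol reaction energy at ωB97X-D/def2-SVP//B3LYP-D3(BJ)/def2-SVP in the gas phase, in electronic energy, between the separate, relaxed molecules of the two sides.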